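Before anything is claimed, what stands on the atoms that react? The step as drawn is `C=C[O-:4].O=[C:5](Oc1ccccc1)[CH:1]=[CH2:8]>>C=C[O:4][CH2:8]/[CH:1]=[C:5](/[O-])Oc1ccccc1`. O4 bears the formal negative charge of `C=C[O-:4]` and is bonded to a vinyl group. C8 is the methylene end of the carbon-carbon double bond in `[CH2:8]=[CH:1][C:5](=O)Oc1ccccc1`. Its neighbour C1 bears one hydrogen and is joined to C5. C5 is the carbonyl carbon of an ester, and the single-bonded oxygen of that ester carries a phenyl ring. What must change? O4-C8 forms as a new bond, C8-C1 drops to a single bond, C1-C5 rises to a double bond and the carbon-oxygen double bond at C5 drops to a single bond. The formal negative charge ends on the former carbonyl oxygen. As drawn, from left to right, this step is a conjugate addition to an unsaturated carbonyl compound.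

The drawing says nothing about energy. Two things have to be known: how high the saddle point lies and where the path ends. What could be reasoned from the structures alone? The forecaster judged O4 a moderate nucleophile. The forecaster reasoned that the ester enolate of the product would be less well stabilized than the starting enolate. The forecaster concluded that the new carbon-oxygen bond would pay for the lost pi bond but not for the lost enolate stabilization. The step should therefore end uphill. The forecaster argued that the transition state would have to desolvate and localize charge first. The saddle point should therefore lie clearly above the product.

Those are expectations, and a number means nothing until its terms are fixed. The terms here are these: the level is ωB97M-V/def2-TZVP//B3LYP-D3(BJ)/ma-def2-SVP (with p functions on hydrogen) in a conductor-like polarizable continuum model of dimethyl sulfoxide and the energies are given in electronic energy, unless something else is named; a barrier is counted from the separated molecules; the geometries were optimised in that medium too. The climb comes out as a barrier of 3.0 kcal/mol in electronic energy above the separated molecules at ωB97M-V/def2-TZVP//B3LYP-D3(BJ)/ma-def2-SVP (with p functions on hydrogen) in a conductor-like polarizable continuum model of dimethyl sulfoxide. The blind forecast of 13.0 kcal/mol for the barrier in electronic energy above the separated molecules at ωB97M-V/def2-TZVP//B3LYP-D3(BJ)/ma-def2-SVP (with p functions on hydrogen) in a conductor-like polarizable continuum model of dimethyl sulfoxide was 10.0 kcal/mol too high.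

Can one number stand for this saddle point? The reactant end of the path is a minimum of its own, the complex of the two partners. The same saddle point has a barrier of 6.5 kcal/mol in electronic energy above the complex of the two partners at ωB97M-V/def2-TZVP//B3LYP-D3(BJ)/ma-def2-SVP (with p functions on hydrogen) in a conductor-like polarizable continuum model of dimethyl sulfoxide. How far apart do the two zeros lie? Counted from the complex of the two partners the barrier in electronic energy at B3LYP-D3(BJ)/ma-def2-SVP (with p functions on hydrogen) in a conductor-like polarizable continuum model of dimethyl sulfoxide is 3.1 kcal/mol higher than counted from the separated molecules. The depth of the complex is no sharp number here: in a double-zeta basis close partners borrow each other's basis functions, and that lowers both the complex and the transition state by a few kcal/mol against the separated molecules.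

And what does a change of method do to the height? The barrier in electronic energy above the separated molecules in a conductor-like polarizable continuum model of dimethyl sulfoxide, always with the saddle point and the minima on both sides as optimised at B3LYP-D3(BJ)/ma-def2-SVP (with p functions on hydrogen), comes to 2.5 kcal/mol at B3LYP-D3(BJ)/ma-def2-SVP (with p functions on hydrogen), 2.4 kcal/mol at B3LYP-D3(BJ)/def2-TZVP, 4.2 kcal/mol at ωB97X-D/def2-TZVP and 3.0 kcal/mol at ωB97M-V/def2-TZVP.

The last thing to ask is where the step leads. The step has a -4.3 kcal/mol reaction energy in electronic energy between the separate, relaxed molecules of the two sides at ωB97M-V/def2-TZVP//B3LYP-D3(BJ)/ma-def2-SVP (with p functions on hydrogen) in a conductor-like polarizable continuum model of dimethyl sulfoxide. The blind forecast of 4.0 kcal/mol for the reaction energy in electronic energy between the separate, relaxed molecules of the two sides at ωB97M-V/def2-TZVP//B3LYP-D3(BJ)/ma-def2-SVP (with p functions on hydrogen) in a conductor-like polarizable continuum model of dimethyl sulfoxide was 8.3 kcal/mol too high. The path has a -0.5 kcal/mol reaction energy in electronic energy between the minima at the two ends of the path at ωB97M-V/def2-TZVP//B3LYP-D3(BJ)/ma-def2-SVP (with p functions on hydrogen) in a conductor-like polarizable continuum model of dimethyl sulfoxide. It also has a 0.9 kcal/mol reaction energy in electronic energy between the minima at the two ends of the path at B3LYP-D3(BJ)/ma-def2-SVP (with p functions on hydrogen) in a conductor-like polarizable continuum model of dimethyl sulfoxide.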